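In `C[C@@H:9](N)C[C:7](O)=[C:1]=O>>C[C@@:9]1(N)C[C@:7]1(O)[CH:1]=O`, the reacting carbon C9 carries a methyl group, an amino group and the hydrogen H9, and a methylene group links it to C7, which carries a hydroxyl group and is double-bonded to C1; C1 is double-bonded to an oxygen, and C7 and C1 with that oxygen make up a ketene unit at the end of the chain. The steps of one class all share one pattern of changing bonds between the same elements; in this step a carbon-carbon bond forms, a carbon-hydrogen bond forms, a carbon-hydrogen bond breaks and a carbon-carbon double bond becomes a single bond; the members are steps that start from one molecule, taken from a public data set and computed anew. The class takes in which changing bonds share an atom and leaves out all else in a structure; in size the members go up to 9 non-hydrogen atoms. The reactant is an open chain of five carbons. Along this chain, C9 stands two bonds from C7 and three bonds from C1. The C9-H9 bond breaks and the C1-H9 bond forms, which places H9 on the terminal ketene carbon. In the same step the C9-C7 bond forms, and the C7-C1 double bond drops to a single bond. At the saddle point, C9, H9, C1 and C7 form a ring of four atoms. The product is a cyclopropane, with a new ring of three carbons made up of C9, the methylene carbon and C7. In it C9 bears the methyl and amino groups, C7 bears the hydroxyl group and C1, and C1 is an aldehyde carbon carrying the former H9 and its oxygen. The drawing gives C9 a defined configuration on both sides of the step and C7 one in the product. Geometries from B3LYP-D3(BJ)/def2-SVP; on them electronic energies in the gas phase, barriers from the minimum at the reactant end of the path. This step's barrier reads 25.1 kcal/mol at B3LYP/def2-SVP and 24.4 kcal/mol at B3LYP-D3(BJ)/def2-SVP, a move by -0.7 kcal/mol. Its class, 53 steps computed alike, has a median of +0.1 kcal/mol for that change, with eight of ten from -0.6 kcal/mol to +0.7 kcal/mol: this step lies under the lower end of that span. In the median the class hardly moves, by +0.1 kcal/mol: what matters is the allowance; for a next step computed alike expect the barrier at B3LYP-D3(BJ)/def2-SVP within 0.7 kcal/mol of its barrier at B3LYP/def2-SVP plus the class's median: of the steps counted, eight of ten or more bear that out. If nothing is added, this step's barrier at B3LYP/def2-SVP is 0.7 kcal/mol off the one at B3LYP-D3(BJ)/def2-SVP; with the median added the sum reads 25.2 kcal/mol and misses by 0.8 kcal/mol: outside the allowance; on this step the median added makes the miss larger, not smaller. This step is itself among the 53 steps counted. This step's barrier is better taken from ωB97M-V/def2-TZVP, which on the same geometries gives 33.3 kcal/mol.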